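Start with the ring in which the bonds change, and with the reaction as drawn: `c1ccc(O/[CH:8]=[CH:3]/[CH:2]=[CH2:9])cc1.FC[CH:4]=[O:7]>>FC[C@H:4]1[CH2:9][CH:2]=[CH:3][C@@H:8](Oc2ccccc2)[O:7]1`. Walk round the atoms. The diene chain runs C9, C2, C3, C8, with C9 as the methylene end and the phenoxy group on C8. The aldehyde brings C4, which carries the fluoromethyl group, and O7. C9-C4 forms and C8-O7 forms, and these two new bonds close the ring of the product. C4-O7 drops to a single bond, as do C9-C2 and C3-C8, while C2-C3 rises to a double bond. The step drawn here, read from left to right, is a hetero-Diels-Alder reaction of a diene with a heterodienophile.

At the saddle point the reacting atoms form a ring of six atoms, and the shape is endo. This saddle point and the minima on both sides were optimised at B3LYP-D3(BJ)/def2-SVP in the gas phase. Every other level here is a single point on those structures. A chemist planning this reaction has two plain questions. How high is the barrier to closing this ring, and how far does that number differ from one level to the next? What does the reaction energy come to at each level?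

Energies are given in electronic energy at B3LYP-D3(BJ)/def2-SVP in the gas phase and a barrier is counted from the separated molecules, unless something else is named. On the optimised structures the calculation gives a barrier of 7.5 kcal/mol at B3LYP-D3(BJ)/def2-SVP in the gas phase, in electronic energy, above the separated molecules. For the whole step, the same level gives a -35.1 kcal/mol reaction energy at B3LYP-D3(BJ)/def2-SVP in the gas phase, in electronic energy, between the separate, relaxed molecules of the two sides.

Next, a single point on the same structures yields a barrier of 12.4 kcal/mol at M06-2X/6-311+G(d,p)//B3LYP-D3(BJ)/def2-SVP in the gas phase, in electronic energy, above the separated molecules. Across the whole step it yields a -37.0 kcal/mol reaction energy at M06-2X/6-311+G(d,p)//B3LYP-D3(BJ)/def2-SVP in the gas phase, in electronic energy, between the separate, relaxed molecules of the two sides. Set against the level of the optimisation, the difference in the barrier is plain: with B3LYP-D3(BJ)/def2-SVP as the reference, M06-2X/6-311+G(d,p)//B3LYP-D3(BJ)/def2-SVP gives a barrier, counted from the separated molecules, that is 4.9 kcal/mol higher, in electronic energy in the gas phase.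

The last single point on those structures comes to a barrier of 13.1 kcal/mol at ωB97X-D/6-311+G(d,p)//B3LYP-D3(BJ)/def2-SVP in the gas phase, in electronic energy, above the separated molecules. For the whole step the result is a -34.3 kcal/mol reaction energy at ωB97X-D/6-311+G(d,p)//B3LYP-D3(BJ)/def2-SVP in the gas phase, in electronic energy, between the separate, relaxed molecules of the two sides. The same comparison applies here: with B3LYP-D3(BJ)/def2-SVP as the reference, ωB97X-D/6-311+G(d,p)//B3LYP-D3(BJ)/def2-SVP gives a barrier, counted from the separated molecules, that is 5.6 kcal/mol higher, in electronic energy in the gas phase.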